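I start with what is drawn. The reactant is `C/[CH:2]=[C:3](/C)[C:1](=[O:8])[NH:7]C`. C1 is a carbonyl carbon. It carries O8 as a double bond, the nitrogen N7, and the alkene carbon C3. N7 bears one hydrogen and one methyl group. C3 bears a methyl group and is doubly bonded to C2. C2 carries one hydrogen and one methyl group.

Now the product, `C[CH:2]([C:3](C)=[C:1]=[O:8])[NH:7]C`. N7 sits on C2 here. C1 keeps O8 and C3 and nothing else. I list the bonds. C2-N7 forms. N7-C1 breaks. C2-C3 drops to a single bond. C3-C1 rises to a double bond. The methylamino group moves as a whole, with its hydrogen and its methyl group still on N7.

I count the ring. N7, C1, C3, C2, and back to N7. Four atoms make up the ring of the transition state.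

My questions. Where do the atoms stand, and what is the energy, near the start of the stretch in which the bonds change? Where on that stretch does the transition state lie? How high is the top? Which of the two bonds to N7 has come further there? What is left of N7-C1 at the product end?

Two conventions come in here, and I fix them now. On energies, energies are given in electronic energy at B3LYP-D3(BJ)/def2-SVP in the gas phase, unless something else is named, and a barrier is counted from the minimum at the reactant end of the path. On the bonding measures, the bond orders are of Wiberg's kind, in the IAO basis and the charges are IAO charges.

I walk from the reactant end. I watch the gap between C2 and N7, and I watch the amide bond. The calculation gives that at 24% of the stretch of the path in which the bonds change the electronic energy at B3LYP-D3(BJ)/def2-SVP in the gas phase is 27.0 kcal/mol above the minimum at the reactant end of the path, with C2-N7 at 2.58 Å (bond order 0.03), N7-C1 at 1.43 Å (1.02).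

Next I look for the top. In the calculation, the transition state lies at 50% of the stretch of the path in which the bonds change. The calculation gives the height as a 58.0 kcal/mol barrier in electronic energy above the minimum at the reactant end of the path at B3LYP-D3(BJ)/def2-SVP in the gas phase. Beside it stands a 59.7 kcal/mol barrier in electronic energy above the minimum at the reactant end of the path at ωB97M-V/def2-TZVP//B3LYP-D3(BJ)/def2-SVP in the gas phase.

What of the two bonds to N7 at that point? By the calculated bond orders, at the transition state, C2-N7 is further along than N7-C1. Does the path show any pause on the way? The calculation finds that along the path the bonds change in one stage.

I want the halfway marks of both bonds as well. According to the calculation, C2-N7 is half changed at 51% of the stretch of the path in which the bonds change, and N7-C1 is half changed at 67% of that stretch.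

Now the product end. I look at N7 on its new carbon, and at the distance it keeps from C1. The calculation gives that at 100% of the stretch of the path in which the bonds change the electronic energy at B3LYP-D3(BJ)/def2-SVP in the gas phase is 27.8 kcal/mol above the minimum at the reactant end of the path, with C2-N7 at 1.47 Å (bond order 0.98), N7-C1 at 2.31 Å (0.10).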